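In `[CH3:5][OH:6].C[C:3](C)=[N:4]c1cccc(Cl)c1>>[CH2:5]=[O:6].C[CH:3](C)[NH:4]c1cccc(Cl)c1`, which bonds change between which named atoms, and what does the calculation give for the barrier of this step? H5-C3 and H6-N4 have to be made, and H5-C5 and O6-H6 have to be broken. The step drawn here, read from left to right, is an uncatalysed transfer of two hydrogens from an alcohol to an imine.

The alcohol is methanol, `[CH3:5][OH:6]`. Its carbon C5 bears three hydrogens, one of them H5, and a single bond to O6, and O6 bears H6. The imine is `C[C:3](C)=[N:4]c1cccc(Cl)c1`. Its carbon C3 bears two methyl groups and no hydrogen, and a double bond joins C3 to N4. N4 bears no hydrogen either. Its other substituent is a benzene ring, with a chlorine atom meta to the ring carbon that bears N4. Neither molecule carries a formal charge.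

The reacting atoms of the alcohol are the neighbours C5 and O6, and those of the imine are the neighbours C3 and N4. H5 leaves carbon C5 and ends on carbon C3. H6 leaves oxygen O6 and ends on nitrogen N4. Each hydrogen therefore crosses from one molecule to the other. C5-O6 rises to a double bond, and C3-N4 drops to a single bond. The two methyl groups, the ring with its chlorine atom and the two remaining hydrogens on C5 keep their bonds. The products are formaldehyde, `[CH2:5]=[O:6]`, and the secondary amine `C[CH:3](C)[NH:4]c1cccc(Cl)c1`, in which C3 now bears the former H5 and N4 now bears the former H6.

Both barriers are electronic energies in the gas phase, counted from the separated molecules, on geometries from B3LYP-D3(BJ)/def2-SVP. From B3LYP-D3(BJ)/def2-SVP to ωB97M-V/def2-TZVP this step's barrier goes from 19.2 kcal/mol to 30.8 kcal/mol: by +11.6 kcal/mol. Among the 76 steps of its class computed alike the median move is +10.8 kcal/mol; between +10.2 kcal/mol and +12.0 kcal/mol lie eight of ten: this step lies inside that span. In eight of ten or more of these steps the class's median, added to the barrier at B3LYP-D3(BJ)/def2-SVP, gave the barrier at ωB97M-V/def2-TZVP to within 1.2 kcal/mol: on a next step of the class computed alike allow for that much. For this step too the sum came within the allowance: 30.0 kcal/mol, 0.8 kcal/mol from its barrier at ωB97M-V/def2-TZVP; without the median added the miss is 11.6 kcal/mol; this step is itself among the 76 steps counted.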